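Look at what the forecaster had in hand: the structures, the bonds that change, the level and the medium, and no number at all from the calculation. You start from the same place, with this reaction: `N1=[C:5]([CH3:6])[CH2:7]1.N#C[CH:3]=[O:4]>>N#C[CH:3]([OH:4])[CH2:7]N=[C:5]=[CH2:6]`. Here partner A is `[CH3:6][C:5]1=N[CH2:7]1`, which bears C5, C6, C7 and H6, and partner B is `N#C[CH:3]=[O:4]`, which bears C3 and O4.

Read the drawing with me. Partner A is a three-membered ring of one nitrogen, C5 and C7, with a double bond from the nitrogen to C5 and a methyl group, C6, on C5; H6 is one of the methyl hydrogens. Partner B carries a cyano group on C3, and C3 is double-bonded to O4. What must change? C7-C3 forms and O4-H6 forms, while C7-C5 breaks and C6-H6 breaks. C3-O4 drops to a single bond and C6-C5 rises to a double bond, so the ring opens and C5 ends with double bonds to both C6 and the nitrogen. Follow the atoms C3, O4, H6, C6, C5 and C7: the reacting atoms close a ring of six atoms in the transition state.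

How high should such a step be? The forecaster reasoned that the opening of the three-membered ring would help the step along. It thought the cyano group on C3 would make the carbonyl carbon keen for a partner and would make O4 ready for the hydrogen. Against that, it expected the methyl carbon-hydrogen bond to be unactivated (a mistake, since the adjacent carbon-nitrogen double bond activates it) and C7 to be a poor nucleophile. It also expected the cyclic arrangement to force the small ring into an awkward orientation. From these points the forecaster guessed one figure for the barrier.

And the look of the structure at the top? The forecaster reasoned that a strongly exothermic step should have a transition state that is not late. It pictured the C7-C3 bond as still long and the hydrogen roughly midway between C6 and O4, and it concluded that the transition state would be central. It guessed a length for C7-C3 and one for O4-H6.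

Now the calculation. How high is the climb? Barriers are counted from the complex of the two partners; unless something else is named they are given in electronic energy, in the gas phase, at ωB97M-V/def2-TZVP//B3LYP-D3(BJ)/def2-SVP. The 57.9 kcal/mol of electronic energy to distort partner A, the 17.3 kcal/mol of electronic energy to distort partner B and the electronic interaction energy of -34.7 kcal/mol between them add up to the barrier of 40.5 kcal/mol in electronic energy above the separated molecules at B3LYP-D3(BJ)/def2-SVP in the gas phase. Which orbitals face each other? The gap from the HOMO of partner A to the LUMO of partner B at B3LYP-D3(BJ)/def2-SVP, 4.1 eV, is smaller than the gap from the HOMO of partner B to the LUMO of partner A at B3LYP-D3(BJ)/def2-SVP, 8.7 eV. The figure to hold on to is a barrier in electronic energy above the complex of the two partners at ωB97M-V/def2-TZVP//B3LYP-D3(BJ)/def2-SVP in the gas phase that comes to 47.2 kcal/mol. The blind forecast of 27.0 kcal/mol for the barrier in electronic energy above the complex of the two partners at ωB97M-V/def2-TZVP//B3LYP-D3(BJ)/def2-SVP in the gas phase lies 20.2 kcal/mol under the calculated value. Over the whole step you then have a reaction energy in electronic energy between the minima at the two ends of the path at ωB97M-V/def2-TZVP//B3LYP-D3(BJ)/def2-SVP in the gas phase that comes to -26.0 kcal/mol.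

What stands at the top of that climb? The structure has a single imaginary frequency of 934i cm-1, and along the path the bonds change in one stage. Watch the hydrogen in that mode: of the stretching of the four forming and breaking bonds in the imaginary mode, O4-H6 makes up 55%, and of the stretching of the four forming and breaking bonds in the imaginary mode, C6-H6 makes up 35%.

Take the new carbon-carbon bond. It finishes as C7-C3 at 1.54 Å at the product end of the path; on the way there the path passes C7-C3 at 2.00 Å at the transition state. The forecast of 2.15 Å for C7-C3 is 0.15 Å longer than the calculated value and counts as a hit. For the oxygen-hydrogen bond the end is O4-H6 at 0.97 Å at the product end of the path, and the way there goes through O4-H6 at 1.38 Å at the transition state. The forecast of 1.35 Å for O4-H6 is 0.03 Å shorter than the calculated value and counts as a hit. The ring bond goes from C7-C5 at 1.46 Å at the reactant end of the path to C7-C5 at 1.86 Å at the transition state. The carbon-hydrogen bond of the methyl group goes from C6-H6 at 1.10 Å at the reactant end of the path to C6-H6 at 1.24 Å at the transition state.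

Now for a second measure. The charges are IAO charges and the bond orders are of Wiberg's kind, in the IAO basis, at B3LYP-D3(BJ)/def2-SVP. The bond order of C7-C3 at the transition state, 0.54, is larger than that of O4-H6, 0.28, and the bond order of C7-C5 at the transition state, 0.39, is smaller than that of C6-H6, 0.59. Measured against the full change of each, C7-C3 stands at 56% of its change in bond order at the transition state, and O4-H6 stands at 34% of its change in bond order. For the two bonds that break, C7-C5 stands at 60% of its change in bond order, and C6-H6 stands at 38% of its change in bond order. Charge moves as well: partner A has given up 0.37 e of charge at the transition state, and partner B has taken up 0.37 e of charge at the transition state. On average the four forming and breaking bonds stand at 47% of their change in bond order at the transition state. The four bonds show a synchronicity of 0.84 at the transition state. Finally, the look of the structure: the blind forecast that the transition state would be central holds: this is a central transition state.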